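We put `COc1c[c:5]([NH:2][C:7]([CH2:1][N:3](C)C)=[O:6])c(Cl)cc1NC(=O)Nc1cnc(C#N)cn1` on the board and begin at the far end, at the nitrile on the pyrazine ring. Across that ring, opposite the nitrile carbon's position, a urea nitrogen is attached. We follow the urea through its carbonyl carbon and its second nitrogen onto a benzene ring. A methoxy group sits on the ring carbon beside the urea. Opposite the urea stands C5, and one neighbouring ring carbon of C5 carries a chlorine, while the other carries a hydrogen. From C5 we step to N2, which holds H2 and the carbonyl carbon C7. C7 holds O6 and the methylene carbon C1, and C1 leads to N3 with its pair of methyl groups.

The step is a rotation around the bond from carbon to nitrogen in an N-aryl amide. Our axis is C7-N2, with O6 and C1 on one end and C5 and H2 on the other. The whole aromatic part hangs from C5, and the amine chain hangs from C7. The neural network potential OrbMol v2 produced the energies and coordinates.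

The drawing leaves several questions open, and we write them down. Which group faces O6 at each end of the path? How does each group on N2 travel over the top? What happens to the axis bond and to the carbonyl bond? Does N2 keep its three bonds in one plane? Do other bonds join the motion? What does the top cost, and do the two forms lie level?

At the start C5 stands on the side of O6, and at the end H2 does. At the transition state the torsion angle O6-C7-N2-H2 comes to 68°; it is about 180° at the start and about 10° at the end. The torsion angle O6-C7-N2-C5 is about -5° at the start, -64° at the transition state and about 180° at the end. At the transition state both groups on N2 lean toward O6, one on each face of the carbonyl plane.

We turn to the bonds along the axis. C7-N2 moves from 1.37 Å at the start to 1.45 Å in the transition structure and to 1.38 Å at the end. C7-O6 runs from 1.22 Å at the start to 1.20 Å in the transition structure and to 1.22 Å at the end. At the start the sum of the three bond angles at N2 is 360°, at the transition state about 340°, at the end 359°.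

Next we look outward along both arms. C5-N2 turns as well on the way. A turn about C7-C1 comes with the motion. The torsion N2-C7-C1-N3 is about 165° at the start, -176° in the transition structure and about -135° at the end.

OrbMol v2 imitates ωB97M-V/def2-TZVPD. With the geometry on the board, we write the energies beside it.

The measure is gas-phase electronic energy, from the starting form. The path crosses a saddle point 15.7 kcal/mol above the start, and the end faces a return barrier of 9.8 kcal/mol. The path began from a single starting conformer. The end lies 5.9 kcal/mol above the start. Only one of the two paths over the top was calculated.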